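`F[C:2]([CH:10]=[C:8]=[O:7])=[O:9].[CH2:3]=[O:5]>>F[C:2]1=[CH:10][C:8](=[O:7])[O:5][CH2:3][O:9]1`

`F[C:2]([CH:10]=[C:8]=[O:7])=[O:9].FC(F)(F)[CH:3]=[O:5]>>FC(F)(F)[C@H:3]1[O:9][C:2](F)=[CH:10][C:8](=[O:7])[O:5]1`

Taken from left to right as drawn, the one reaction is a [4+2] cycloaddition of an alpha-oxoketene with a carbonyl compound to a 1,3-dioxin-4-one and so is the other.

Both reactions start from the same alpha-oxoketene and change the same bonds. In the hydrogen member and in the trifluoromethyl member alike, the left-hand side is two separate molecules: the ketene, with C2 double-bonded to O9 and C10 double-bonded to C8, and a carbonyl compound, with C3 double-bonded to O5. The right-hand side is one molecule with a six-membered ring. That ring runs from C2 through C10, C8, O5 and C3 to O9 and back to C2. Two bonds are new: O9-C3 forms and C8-O5 forms. Neither member loses a bond outright, but three double bonds are gone as such. C3-O5 drops to a single bond, O9-C2 drops to a single bond and C10-C8 drops to a single bond. C2-C10 rises to a double bond. The one group that is changed is the substituent on C3: a hydrogen in the hydrogen member, a trifluoromethyl group in the trifluoromethyl member. On the left-hand side this group sits on the carbonyl carbon C3, an atom whose bonds change. On the right-hand side it sits on that same atom, now the ring carbon between O5 and O9.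

Structures are not part of the comparison: reactants and products are those optimised at B3LYP-D3(BJ)/def2-SVP for both levels; the four reaction energies are electronic energies, computed for the gas phase; either member's reaction energy is a difference between the separate, relaxed molecules of the two sides: right-hand side less left-hand side; which member has the lower, that is the more negative, reaction energy is said only for differences above 1.0 kcal/mol.

At M06-2X/def2-TZVP the hydrogen member shows a reaction energy of -25.0 kcal/mol, the trifluoromethyl member one of -22.3 kcal/mol, so that the hydrogen member lies 2.7 kcal/mol lower.

The reaction energies at ωB97M-V/def2-TZVP are -22.0 kcal/mol (the hydrogen member) and -19.6 kcal/mol (the trifluoromethyl member); the hydrogen member's reaction energy is the lower of the two, by 2.4 kcal/mol.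

The difference, the trifluoromethyl member's reaction energy less the hydrogen member's, is itself a reaction energy: that of a formal exchange, the trifluoromethyl member's reaction run forwards and the hydrogen member's run backwards.

Putting ωB97M-V/def2-TZVP in place of M06-2X/def2-TZVP shifts the hydrogen member's reaction energy by +3.0 kcal/mol and the trifluoromethyl member's by +2.7 kcal/mol; the difference between the two changes by 0.3 kcal/mol, from +2.7 kcal/mol to +2.4 kcal/mol.

The count for this class covers 824 pairs built from 468 reactions: signs aside, the median is 1.9 kcal/mol for a reaction energy's shift and 0.3 kcal/mol for a difference's change, and 0.5 kcal/mol bounds the change in eight pairs out of ten; 567 pairs can be ranked at M06-2X/def2-TZVP, and at ωB97M-V/def2-TZVP the ranking is unchanged in 527, reversed in none and lost, as too close, in 40; this pair is part of that count.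

For one more pair from the class, the difference at ωB97M-V/def2-TZVP can be put equal to the one at M06-2X/def2-TZVP, a rule that is off by 0.5 kcal/mol or less eight times out of ten; the lower member stays the lower in 527 of 567 pairs that can be ranked; one reaction energy alone shifts by 1.9 kcal/mol in the median, at least double the 0.3 kcal/mol of a difference; agreement between the two settings is counted; the accuracy of either level is a separate matter.

For this pair the rule is off by 0.3 kcal/mol, a miss within the 0.5 kcal/mol that covers eight pairs in ten; and the hydrogen member keeps the lower reaction energy from M06-2X/def2-TZVP to ωB97M-V/def2-TZVP.

How often such an estimate holds was counted on some computed cases of the class; for further cases it may hold less often.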